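`N#[C:1]/[C:6](N)=[CH:4]\[OH:5]`

Four atoms make the ring at the saddle point, and I start there: C1, C6, C4, O5. I read them off the labelled reactant, `N#[C:1]/[C:6](N)=[CH:4]\[OH:5]`. C1 is the carbon of the cyano group. It hangs on C6. C6 also carries the amino group and is double-bonded to C4. C4 holds one hydrogen and the hydroxyl oxygen O5.

Now the products. One is `N[C:6]#[CH:4]`, the other is `N#[C:1][OH:5]`. I compare bond by bond. In the reactant O5 and C1 are unconnected, and in the second product they are joined. So O5-C1 forms. The cyano carbon leaves its old partner, so C6-C1 breaks. The oxygen leaves its carbon too, so C4-O5 breaks. What remains between C6 and C4 is drawn as a triple bond in the first product. One molecule goes in, two fragments come out, and the hydroxyl group has changed places with the cyano group's anchor. The whole step is `N#[C:1]/[C:6](N)=[CH:4]\[OH:5]>>N[C:6]#[CH:4].N#[C:1][OH:5]`.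

I commit to that reading. All the bookkeeping happens inside the ring of four reacting atoms at the transition state. The nitrogen of the cyano group, the amino group and the hydrogens keep their neighbours.

Next I need energies, and a convention for them: unless something else is named, an energy here is an electronic energy at B3LYP-D3(BJ)/def2-SVP in the gas phase, and a barrier is counted from the minimum at the reactant end of the path. The saddle point and the minima on both sides were optimised at B3LYP-D3(BJ)/def2-SVP. The other levels are single points on those structures.

What do I want to know? How high is the climb out of the reactant minimum? What does each of the other levels make of it? How far does each number stand from that of the geometry's own level?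

Barriers come before anything else. In the calculation, keeping the structures of the saddle point and of the minima on both sides as B3LYP-D3(BJ)/def2-SVP gave them, the barrier in electronic energy above the minimum at the reactant end of the path in the gas phase is 85.6 kcal/mol at B3LYP-D3(BJ)/def2-SVP, 86.0 kcal/mol at B3LYP/def2-SVP, 92.9 kcal/mol at M06-2X/def2-TZVP and 89.8 kcal/mol at ωB97M-V/def2-TZVP.

Then the reaction energies, in the same order of levels. The geometry's own level yields a 36.0 kcal/mol reaction energy in electronic energy between the minima at the two ends of the path at B3LYP-D3(BJ)/def2-SVP in the gas phase. Leaving off the dispersion term, I find a 35.9 kcal/mol reaction energy in electronic energy between the minima at the two ends of the path at B3LYP/def2-SVP//B3LYP-D3(BJ)/def2-SVP in the gas phase. The third level returns a 34.0 kcal/mol reaction energy in electronic energy between the minima at the two ends of the path at M06-2X/def2-TZVP//B3LYP-D3(BJ)/def2-SVP in the gas phase. The fourth comes out with a 35.7 kcal/mol reaction energy in electronic energy between the minima at the two ends of the path at ωB97M-V/def2-TZVP//B3LYP-D3(BJ)/def2-SVP in the gas phase.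

Now the shifts of the barrier against the geometry's own level, one at a time. To begin, going from B3LYP-D3(BJ)/def2-SVP to B3LYP/def2-SVP//B3LYP-D3(BJ)/def2-SVP, in electronic energy in the gas phase, moves the barrier, counted from the minimum at the reactant end of the path, by 0.4 kcal/mol, which counts as about the same. Next, going from B3LYP-D3(BJ)/def2-SVP to M06-2X/def2-TZVP//B3LYP-D3(BJ)/def2-SVP, in electronic energy in the gas phase, raises the barrier, counted from the minimum at the reactant end of the path, by 7.4 kcal/mol. Finally, going from B3LYP-D3(BJ)/def2-SVP to ωB97M-V/def2-TZVP//B3LYP-D3(BJ)/def2-SVP, in electronic energy in the gas phase, raises the barrier, counted from the minimum at the reactant end of the path, by 4.3 kcal/mol.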